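Let us walk through this one from the very start, with the two partners side by side and every bond still as drawn. One partner is `O=[N+]([O-])c1ccc([C:4]#[N+:8][O-:5])cc1`. Look at its reacting end: C4 is triply bonded to N8, N8 carries a formal positive charge, and O5, bonded to N8, carries a formal negative charge. The other end of C4 holds a benzene ring with a nitro group opposite. The second partner is `COC(=O)[C:9]#[C:3]C(F)(F)F`, an alkyne. C9 bears the methyl ester group, and C3 bears the trifluoromethyl group.

What does the product look like? It is `COC(=O)[c:9]1[o:5][n:8][c:4](-c2ccc([N+](=O)[O-])cc2)[c:3]1C(F)(F)F`, and you can trace its ring of five atoms: C9, O5, N8, C4, C3. Two bonds are new. C4-C3 forms, and O5-C9 forms. That places the ester group on the ring carbon next to oxygen and the trifluoromethyl group on the ring carbon next to the aryl-bearing C4. Inside the old skeletons, the triple bond C4-N8 and the triple bond C3-C9 are both drawn with reduced order in the ring.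

So you have questions to carry along the path. Where does the transition state lie? How high is it? How do the two new bonds stand at each point you visit? And does the path hold one stage or several?

You need two conventions for that. On bonding, the bond orders are of Wiberg's kind, in the IAO basis and the charges are IAO charges. On energies, barriers are counted from the complex of the two partners; unless something else is named they are given in electronic energy, in the gas phase, at B3LYP-D3(BJ)/def2-SVP.

Take the shape of the path to begin with: the path runs in one stage. In the transition state the reacting atoms form a ring of five atoms, the same five you traced in the product.

Now stop at a point on the reactant side and look at the two gaps that have to close, carbon to carbon and oxygen to carbon. In the calculation, at 24% of the stretch of the path in which the bonds change the electronic energy at B3LYP-D3(BJ)/def2-SVP in the gas phase is 14.2 kcal/mol above the complex of the two partners, with C4-C3 at 2.26 Å (bond order 0.22), O5-C9 at 2.32 Å (0.17).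

Where is the top? The calculation finds that the transition state comes at 28% of the stretch of the path in which the bonds change. What does that say about its character? Here judged by how far the bond changes have come, the transition state is early. And the height? The path's own top gives a barrier in electronic energy above the complex of the two partners at B3LYP-D3(BJ)/def2-SVP in the gas phase that comes to 14.3 kcal/mol. Single-point energies on the same geometries give a barrier in electronic energy above the complex of the two partners at ωB97M-V/def2-TZVP//B3LYP-D3(BJ)/def2-SVP in the gas phase that comes to 15.6 kcal/mol.

What about the progress of each new bond? For the carbon-carbon bond, C4-C3 is half changed at 49% of the stretch of the path in which the bonds change. For the oxygen-carbon bond, O5-C9 is half changed at 60% of that stretch.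

Finally, go to the product end and look again at the same two distances, now as members of the ring, and at the energy there: at 96% of the stretch of the path in which the bonds change the electronic energy at B3LYP-D3(BJ)/def2-SVP in the gas phase is 48.8 kcal/mol below the complex of the two partners, with C4-C3 at 1.51 Å (bond order 1.13), O5-C9 at 1.47 Å (1.05).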